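Which bonds does the step between a bromine-bearing nitrile oxide and an acetoxy-bearing alkene make and lose, and between which atoms?

In `Br[C:2]#[N+:6][O-:4]` a bromine atom sits on C2, which is bonded to N6, and N6 carries O4. In `CC(=O)O[CH:3]=[C:1](C)C` an acetoxy group is attached to C3 through its oxygen, C3 also bears one hydrogen, and two methyl groups sit on C1. The product is `CC(=O)O[C@@H:3]1[O:4][N:6]=[C:2](Br)[C:1]1(C)C`, one molecule with a ring of five atoms. The step drawn here, read from left to right, is a 1,3-dipolar cycloaddition of a nitrile oxide to an alkene.

Two bonds form. C2-C1 is a new bond between the carbon of the nitrile oxide and the alkene carbon with the methyl groups. O4-C3 is a new bond between the oxygen of the nitrile oxide and the alkene carbon with the acetoxy group. The ring reads O4, N6, C2, C1, C3 and closes back to O4. No atom is cut off from a partner on the product side. The carbon-nitrogen triple bond C2-N6 is drawn as a double bond in the product, and C1-C3 drops to a single bond. The formal plus charge on N6 and the formal minus charge on O4 are gone. C1 is bonded to four carbon atoms in the product. C3 is bonded to two oxygen atoms, one carbon and one hydrogen, and is a stereocentre, drawn as one configuration.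

One set of geometries, optimised at B3LYP-D3(BJ)/def2-SVP, serves both levels; each reaction energy is taken between the separate, relaxed molecules of the two sides; the energies are electronic, in the gas phase. This step's reaction energy reads -43.8 kcal/mol at B3LYP/def2-SVP and -53.0 kcal/mol at B3LYP-D3(BJ)/def2-SVP, a shift of -9.2 kcal/mol. Over 1,539 counted steps of this class, the shift has a median of -7.3 kcal/mol, eight of ten from -8.8 kcal/mol to -5.9 kcal/mol; this step, one of those counted, lies under that span. As to a further step of the class, its reaction energy at B3LYP/def2-SVP less 7.3 kcal/mol stands for the one at B3LYP-D3(BJ)/def2-SVP, give or take 1.5 kcal/mol, that span's farthest reach from its median; the margin tells how well the one level can stand in for the other in this class, not how accurate either is. This step by the rule: -43.8 kcal/mol less 7.3 kcal/mol comes to -51.1 kcal/mol; the calculation at B3LYP-D3(BJ)/def2-SVP has -53.0 kcal/mol, 1.9 kcal/mol away, outside the margin. With the geometries unchanged, a better level, ωB97M-V/def2-TZVP, gives this step a reaction energy of -61.9 kcal/mol.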